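`CC(=O)[C:2](C)=[N+:1]=[N-:3].C1CC[C:8](=[S:9])C1`

I start with what sits on the reacting atoms. C2 carries a methyl group and an acetyl group, and it is double-bonded to N1. N1 bears the positive charge. N3, the terminal nitrogen, bears the negative one. C8 stands in a five-membered carbon ring, and S9 is double-bonded to it. The other four ring atoms are methylene groups. Here is the step as drawn: `CC(=O)[C:2](C)=[N+:1]=[N-:3].C1CC[C:8](=[S:9])C1>>CC(=O)[C@:2]1(C)[N:1]=[N:3][C:8]2(CCCC2)[S:9]1`.

As drawn, from left to right, this step is a 1,3-dipolar cycloaddition of a diazo compound to a thiocarbonyl group.

I read the bonds off the two sides. C2-S9 forms. N3-C8 forms. Two bonds form, so a ring closes. I count its atoms: C2, N1, N3, C8, S9. That makes five. C2-N1 drops to a single bond. S9-C8 drops to a single bond. S9 ends up bonded to C2 and C8. N3 ends up bonded to N1 and C8. C8 now belongs to two rings. C2 ends up with four different substituents: the methyl group, the acetyl group, N1 and S9. That settles the drawing, and I move on.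

What remains open is how the path runs. I fix my terms now. Energies are given in electronic energy at B3LYP-D3(BJ)/def2-SVP in the gas phase and a barrier is counted from the complex of the two partners, unless something else is named. By bond order is meant the Wiberg bond order in the IAO basis.

I follow two atom pairs along the path: C2 with S9, and N3 with C8. 24% into the stretch of the path in which the bonds change, the electronic energy at B3LYP-D3(BJ)/def2-SVP in the gas phase stands at 11.9 kcal/mol above the complex of the two partners; C2-S9 is 2.64 Å long (bond order 0.12), N3-C8 is 2.41 Å long (0.14).

Where does the transition state lie? The transition state comes at 47% of the stretch of the path in which the bonds change.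

How high is it? The saddle point carries a barrier of 15.7 kcal/mol at B3LYP-D3(BJ)/def2-SVP in the gas phase, in electronic energy, above the complex of the two partners. Beside it I set a barrier of 16.2 kcal/mol at ωB97M-V/def2-TZVP//B3LYP-D3(BJ)/def2-SVP in the gas phase, in electronic energy, above the complex of the two partners.

At the transition state the reacting atoms form a ring of five atoms, and the shape is s-cis: the oxygen of the acetyl group lies on the same side of its bond to C2 as the double bond C2-N1.

Is this transition state early or late? Early or late is judged here by the bond orders: on average the two forming bonds have come 37% of their way at the transition state (early under 40%, late over 60%), which makes it early; the place on the way, in per cent of the stretch, is a second measure.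

Which of the two new bonds has come further at that point? At the transition state, N3-C8 and C2-S9 are about equally far along.

Do C2-S9 and N3-C8 change together along the path, or one after the other? Along the path N3-C8 and C2-S9 change together.

By what point of the stretch is each of them at half of its change? C2-S9 has made half of its change by 58% of the stretch of the path in which the bonds change, and N3-C8 has made half of its change by 56% of that stretch.

I go on along the path. I read C2-S9 and N3-C8 again. 96% into the stretch of the path in which the bonds change, the electronic energy at B3LYP-D3(BJ)/def2-SVP in the gas phase stands at 6.1 kcal/mol below the complex of the two partners; C2-S9 is 2.01 Å long (bond order 0.84), N3-C8 is 1.56 Å long (0.92).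

At 96% of that stretch the path is not yet at its end: the energy there lies 4.8 kcal/mol above the minimum at the product end of the path. The calculation gives a reaction energy of -10.9 kcal/mol at B3LYP-D3(BJ)/def2-SVP in the gas phase, in electronic energy, between the minima at the two ends of the path. On the same geometries the more reliable ωB97M-V/def2-TZVP gives this step a reaction energy of -19.9 kcal/mol.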